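The forecaster had the drawn structures and the list of bonds that change, and it had no number from the calculation: no energy, no distance, no charge. The reaction as drawn is `C/[N+:3]([CH2-:9])=[CH:4]/[C:7](C)=O.C[C:1](C=O)=[CH2:2]>>C[N:3]1[CH2:9][CH2:2][C@:1](C)(C=O)[C@H:4]1[C:7](C)=O`. As drawn, from left to right, this step is a 1,3-dipolar cycloaddition of an azomethine ylide to an alkene. Partner A is `[CH2-:9]/[N+:3](C)=[CH:4]\[C:7](C)=O`, which bears N3, C4, C7 and C9, and partner B is `[CH2:2]=[C:1](C)C=O`, which bears C1 and C2.

Start with what the drawing shows. In partner A, N3 carries the positive charge and a methyl group. It is bonded to C9, a methylene end with the negative charge, and double-bonded to C4. C4 carries the acetyl group, and C7 is the carbonyl carbon of that group. In partner B, C1 carries a methyl group and the formyl group, and it is double-bonded to C2, a terminal methylene. Two bonds form, C4-C1 and C9-C2. The product as drawn is a five-membered ring containing one nitrogen, and it has a quaternary carbon at C1.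

The forecaster reasoned that the acetyl group would pull negative charge toward itself. It reasoned that C9 would then be the nucleophilic end of partner A. The forecaster expected C2 to be the electrophilic site of partner B, and it expected C9 to pair readily with C2. The bond from C4 to C1 should trail because it would join two substituted carbons. The forecaster thought that a small frontier orbital gap would make for an easy addition, and it thought that the new quaternary centre would add some cost. The forecaster guessed a figure for the barrier and a length for each forming bond, and it expected C9-C2 to be the shorter of the two. The forecaster concluded that both forming bonds would stay long and that the transition state would be early.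

Now for the energy, and first the terms it is given in: unless something else is named, barriers are counted from the complex of the two partners and given in electronic energy, in the gas phase, at ωB97M-V/def2-TZVP//B3LYP-D3(BJ)/def2-SVP. The calculation gives a barrier of 4.6 kcal/mol in electronic energy above the complex of the two partners at ωB97M-V/def2-TZVP//B3LYP-D3(BJ)/def2-SVP in the gas phase. The blind forecast of 10.0 kcal/mol for the barrier in electronic energy above the complex of the two partners at ωB97M-V/def2-TZVP//B3LYP-D3(BJ)/def2-SVP in the gas phase was 5.4 kcal/mol too high. For the whole step there is a reaction energy that comes to -42.4 kcal/mol in electronic energy between the minima at the two ends of the path at ωB97M-V/def2-TZVP//B3LYP-D3(BJ)/def2-SVP in the gas phase.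

Next comes the geometry of the saddle point, taking the methylene end of the dipole to begin with. The optimised structure has a C9-C2 distance of 2.23 Å at the transition state, set against a C9-C2 distance of 1.53 Å at the product end of the path. The blind forecast of 2.15 Å for C9-C2 at the transition state was 0.08 Å too short, which counts as a hit. At the other end of the forming ring, the structure shows a C4-C1 distance of 2.89 Å, set against a C4-C1 distance of 1.55 Å at the product end of the path. The blind forecast of 2.45 Å for C4-C1 at the transition state was 0.44 Å too short.

Distances tell one part of the story, and bond orders tell another. Here, by bond order is meant the Wiberg bond order in the IAO basis, by charge the IAO charge, at B3LYP-D3(BJ)/def2-SVP. The two new bonds stand at a C9-C2 bond order of 0.33 at the transition state and a C4-C1 bond order of 0.09. C9-C2 has covered 28% of the way to its product bond order, and C4-C1 has covered 7% of the way to its product bond order. The two forming bonds have made 18% of their change in bond order on average. The neighbouring bonds in the computed structure show a C1-C2 bond order of 1.55, a C4-C7 bond order of 1.20 and a C9-N3 bond order of 1.38. Along the path C9-C2 changes before C4-C1, and the path runs in two stages through a single transition state, with no minimum between them. On where the saddle point sits along the path, the blind forecast that the transition state would be early holds: this is an early transition state.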